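Which bonds change, and between which atoms, when diazomethane meets the imine in `[CH2:1]=[N+:7]=[N-:6].C/[CH:2]=[N:3]/c1ccc(Cl)cc1>>C[C@H:2]1[CH2:1][N:7]=[N:6][N:3]1c1ccc(Cl)cc1`? The bonds change in a ring of five reacting atoms at the saddle point: C1, N7, N6, N3 and C2. The step drawn here, read from left to right, is a 1,3-dipolar cycloaddition of a diazo compound to an imine.

Diazomethane is a chain of three heavy atoms. C1 at one end carries two hydrogens and is joined by a double bond to N7, the central nitrogen, which bears a formal positive charge. N7 is joined by another double bond to N6 at the other end of the chain, and N6 bears a formal negative charge. The imine is drawn as its E isomer. Its reacting double bond runs between C2 and N3. C2 carries a methyl group and one hydrogen. N3 carries a phenyl ring with a chlorine atom para to N3. Neither C2 nor N3 bears a formal charge.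

Two bonds form, each joining one end of the chain to one end of the imine double bond. C1 bonds to C2 in the new bond C1-C2, and N6 bonds to N3 in the new bond N6-N3. C1-N7 drops to a single bond, and C2-N3 drops to a single bond. N7-N6 is drawn as a double bond on both sides of the arrow. The product holds a new five-membered ring of two carbons and three nitrogens, and no atom in it bears a formal charge. C1 is now a ring methylene between C2 and N7, C2 is a stereocentre that keeps the methyl group, and N3 keeps the chlorophenyl ring.

In this class two molecules meet at the saddle point; level, geometries and harmonic frequencies: B3LYP-D3(BJ)/def2-SVP, gas phase; both barriers count from the separated molecules. The energy that vibrations keep at absolute zero, the zero-point energy, differs between starting point and saddle point: that difference is added. A correction of +2.1 kcal/mol leads from 13.6 kcal/mol in electronic energy to 15.7 kcal/mol with zero-point energy. 54 reactions counted for the class: a median correction of +1.7 kcal/mol, four in five between +1.2 kcal/mol and +2.1 kcal/mol. What to try on a further reaction of the class: add 1.7 kcal/mol, allow a margin of 0.5 kcal/mol; at least four cases in five stayed inside that. Here: 13.6 kcal/mol plus 1.7 kcal/mol makes 15.3 kcal/mol, against 15.7 kcal/mol computed: 0.4 kcal/mol apart, inside the margin.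

How often such an estimate holds was counted on some computed cases of the class; for further cases it may hold less often.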